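Which bonds change in the step `CC[C:7](C(=O)OC)=[N+:8]=[N-:6].CC(=O)[C:9]#[CH:5]>>CC[C@@:7]1(C(=O)OC)[N:8]=[N:6][C:9](C(C)=O)=[CH:5]1`, what sits at its reacting atoms, and what barrier does the calculation give it, with what margin for a further step of its class?

As drawn, from left to right, this step is a 1,3-dipolar cycloaddition of a diazo compound to an alkyne.

Two bonds have to be made, C7-C5 and N6-C9, and none has to be broken. The diazo compound `CC[C:7](C(=O)OC)=[N+:8]=[N-:6]` is a methyl ester: C7 carries an ethyl group and the ester carbonyl carbon, and it is doubly bonded to N8, which is doubly bonded to the terminal N6. N8 bears the formal positive charge and N6 the formal negative charge. The alkyne `CC(=O)[C:9]#[CH:5]` is a methyl ketone: C9 carries the acetyl group, and C5 is the terminal carbon with one hydrogen. C7-N8 drops to a single bond, and C5-C9, a triple bond in the alkyne, is a double bond in the product `CC[C@@:7]1(C(=O)OC)[N:8]=[N:6][C:9](C(C)=O)=[CH:5]1`. That product is a ring of five atoms with no formal charges, in the order C7, N8, N6, C9, C5, and C7 has four single bonds, to C5, N8, the ethyl group and the ester carbon.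

The level is B3LYP-D3(BJ)/def2-SVP throughout, and the kind of energy is electronic; every barrier is taken from the separated molecules; nothing was optimised in a solvent model: the gas-phase geometries are kept, and the energy in such a model is computed on them as they are. For this step a barrier of 8.7 kcal/mol in a conductor-like polarizable continuum model of acetonitrile stands beside one of 8.0 kcal/mol in the SMD (solvation model based on density) continuum model of acetonitrile; that makes a shift of -0.7 kcal/mol. Taking the 520 counted steps of the class together, the median of the shifts is -0.8 kcal/mol, and -1.3 kcal/mol to -0.2 kcal/mol is the span of eight in ten; this step, itself counted, lies within that span. For a further step that belongs to this class, take 0.8 kcal/mol off the value in the conductor-like model of acetonitrile, and the result estimates that step's barrier in the SMD model of acetonitrile, the margin being 0.6 kcal/mol, the span's greatest distance from the median; the margin takes up the spread of the shift: how near a continuum model comes to a real solvent is another matter; with 0.6 kcal/mol of margin on 0.8 kcal/mol, eight cases of ten share the sign of the shift, while its size runs from -1.3 kcal/mol to -0.2 kcal/mol. Worked through for this step, 8.7 kcal/mol less 0.8 kcal/mol equals 7.9 kcal/mol; in the SMD model of acetonitrile the calculation finds 8.0 kcal/mol; the gap, 0.1 kcal/mol, lies inside the margin; with nothing taken off the gap would be 0.7 kcal/mol.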